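I look at the structures the way the forecaster did. Here is the step as drawn: `C[Se@@:9](=[O:6])[CH2:5][CH2:2]C=O>>C[Se:9][OH:6].O=C[CH:2]=[CH2:5]`. As drawn, from left to right, this step is a selenoxide syn elimination. The forecaster reasoned that no intermediate would form, and that one transition state would be all that matters.

I read the drawing before I go on. Se9 carries a methyl group, a double bond to O6, and a single bond to C5. C5 is a methylene carbon joined to C2. C2 carries H2 and the formyl group. H2-O6 forms. H2-C2 breaks. C5-Se9 breaks. C2-C5 rises to a double bond, and O6-Se9 drops to a single bond. The two products are `C[Se]O` and `C=CC=O`.

Now the forecaster's line of thought. The forecaster reasoned that the formyl group would make H2 more acidic. O6 should then pull H2 off with ease. The forecaster expected the new double bond to gain from conjugation with the carbonyl, and it expected the transition state to share that gain. It reasoned that C5-Se9 would be long and weak, and that selenium would leave readily. The forecaster concluded that these effects would keep the barrier down. For the geometry, the forecaster reasoned that C5-Se9 would stretch as selenium departs. It expected H2 to be pulled well away from C2 and to be still short of a finished bond to O6. The forecaster judged that both coordinates would be partly advanced, and that the transition state would be central.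

Now I turn to the calculation. I need the saddle point, and I take it as found: it has a single imaginary frequency of 1287i cm-1.

The bond from carbon to the migrating hydrogen is my starting point. The reactant minimum has H2-C2 measuring 1.12 Å at the reactant end of the path. The saddle point has H2-C2 measuring 1.39 Å at the transition state. The forecast of 1.38 Å for H2-C2 was 0.01 Å too short, which counts as a hit.

Its partner on the oxygen side is next. The optimised saddle point has H2-O6 measuring 1.25 Å, and the other end of the path has H2-O6 measuring 0.98 Å at the product end of the path.

Now the carbon-selenium bond. The reactant minimum has C5-Se9 measuring 2.03 Å at the reactant end of the path. At the saddle point I find C5-Se9 measuring 2.19 Å at the transition state. The forecast of 2.35 Å for C5-Se9 was 0.16 Å too long.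

Lengths are settled, and I move on to bond orders, where the charges are IAO charges and the bond orders are of Wiberg's kind, in the IAO basis, at B3LYP-D3(BJ)/def2-SVP. At the saddle point I read H2-O6 with a bond order of 0.44 at the transition state and H2-C2 with a bond order of 0.43. The remaining pair is C5-Se9 with a bond order of 0.69 and C2-C5 with a bond order of 1.18.

How far has each bond come? H2-O6 stands at 50% of its change in bond order, and H2-C2 stands at 52% of its change in bond order. C5-Se9 stands at 18% of its change in bond order. On average the three forming and breaking bonds stand at 40% of their change in bond order. The blind forecast that the transition state would be central does not hold: the transition state is early.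

What about the course of the path? Along the path the bonds change in one stage. Along the path H2-C2 and H2-O6 change together. Along the path H2-C2 changes before C5-Se9.

I check the motion at the saddle point against that. H2-O6 makes up 49% of the stretching of the three forming and breaking bonds in the imaginary mode, and H2-C2 makes up 51% of the stretching of the three forming and breaking bonds in the imaginary mode. C5-Se9 makes up 0% of the stretching of the three forming and breaking bonds in the imaginary mode.

Charges come in pairs, so I take two atoms at both places. The selenium pair is 1.07 e on Se9 at the reactant end of the path and 0.88 e on Se9 at the transition state. The oxygen pair is -0.86 e on O6 at the reactant end of the path and -0.72 e on O6 at the transition state.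

One question remains, and it is the energy; what follows is electronic energy at ωB97M-V/def2-TZVP on geometries from B3LYP-D3(BJ)/def2-SVP in the gas phase wherever nothing else is named, with each barrier counted from the minimum at the reactant end of the path. Across the whole step the calculation arrives at a reaction energy in electronic energy between the minima at the two ends of the path at ωB97M-V/def2-TZVP//B3LYP-D3(BJ)/def2-SVP in the gas phase that comes to -0.4 kcal/mol. The climb to the saddle point comes out as a 14.2 kcal/mol barrier in electronic energy above the minimum at the reactant end of the path at ωB97M-V/def2-TZVP//B3LYP-D3(BJ)/def2-SVP in the gas phase. The blind forecast of 16.0 kcal/mol for the barrier in electronic energy above the minimum at the reactant end of the path at ωB97M-V/def2-TZVP//B3LYP-D3(BJ)/def2-SVP in the gas phase was 1.8 kcal/mol too high, which counts as a hit.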